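Question: how well can the barrier of the reaction `[H]/N=[C:7]1\[CH-:6][CH2:8][N+:9]1(N)N>>[H]/N=[C:7](\[CH:6]=[CH2:8])[N:9](N)N` be estimated before it is computed, and how does that estimate stand beside the calculation?

What can be said about this barrier before anything is computed for this molecule? The answer begins with the drawings. The reactant `[H]/N=[C:7]1\[CH-:6][CH2:8][N+:9]1(N)N` holds a ring of four atoms: N9, C7, C6 and C8. N9 carries a formal positive charge and two amino groups outside the ring; C6 carries a formal negative charge; C7 bears the imine nitrogen outside the ring. In the product `[H]/N=[C:7](\[CH:6]=[CH2:8])[N:9](N)N` the ring is open and both formal charges are gone. One bond breaks, N9-C8. C6-C8, drawn single in the reactant, rises to a double bond, which leaves a vinyl group on C7. The reacting atoms form a ring of four atoms at the transition state.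

To which group of computed reactions does this bond change belong?

What makes these reactions one class: N9-C8 breaks, and C6-C8 and C7-C6 and N9-C7 change their bond order; one reactant molecule; the RGD1 data set, computed anew at B3LYP-D3(BJ)/def2-SVP. Nothing else is shared by rule. The numbers of the class are counted over 33 of the reactions of this class from the RGD1 data set that we have computed anew, drawn by lot, each with a path of our own that joins its two ends.

An energy needs its convention, and here energies are given in electronic energy at ωB97M-V/def2-TZVP//B3LYP-D3(BJ)/def2-SVP in the gas phase, unless something else is named, and a barrier is counted from the minimum at the reactant end of the path. Which barrier stands in the middle of the class? The card has a median barrier of the class of 10.2 kcal/mol in electronic energy above the minimum at the reactant end of the path. Toward the bottom of the spread it has a 10th-percentile barrier of the class of 7.0 kcal/mol. For the energy of reaction it has a median reaction energy of the class of -50.7 kcal/mol in electronic energy.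

What does this give for the present molecule? As for the transfer to the present case, the class card's estimate of 10.2 kcal/mol for the barrier in electronic energy above the minimum at the reactant end of the path at ωB97M-V/def2-TZVP//B3LYP-D3(BJ)/def2-SVP in the gas phase, made without this reaction, came out 8.0 kcal/mol too low. How good is such a transfer within the card itself? The test of the card on its own members yields a mean absolute error of 2.7 kcal/mol for the card's own estimate of the barrier in electronic energy (the median of the other members), each member left out in turn. In the same test, for 61% of the members the left-out estimate lies within two kcal/mol of the calculated barrier.

Now the case's own energies. For this molecule the calculation finds an 18.2 kcal/mol barrier in electronic energy above the minimum at the reactant end of the path at ωB97M-V/def2-TZVP//B3LYP-D3(BJ)/def2-SVP in the gas phase. Beside it stands a reaction energy of -37.7 kcal/mol in electronic energy between the minima at the two ends of the path at ωB97M-V/def2-TZVP//B3LYP-D3(BJ)/def2-SVP in the gas phase. On the position along the path, the saddle point is central.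

How far has the breaking bond stretched at the top of the path? The card offers a median N9-C8 length of 1.83 Å at the transition states of the class and a 10th-percentile N9-C8 length of 1.73 Å. Carried over to this molecule, the class card's estimate of 1.83 Å for N9-C8 at the transition state, made without this reaction, came out 0.09 Å too short. The optimised saddle point itself has an N9-C8 distance of 1.92 Å at the transition state.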